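Look at what sits on the reacting atoms in `C[C:6](C=O)([CH3:4])[N+:8](C)(C)[O-:7]>>C[C:6](C=O)=[CH2:4].C[N:8](C)[OH:7]`. The step drawn here, read from left to right, is a Cope elimination. What does the reactant `C[C:6]([CH3:4])(C=O)[N+:8](C)(C)[O-:7]` carry? C6 bears a methyl group, an aldehyde group, the methyl carbon C4 and the nitrogen N8. N8 has a positive formal charge and bears two further methyl groups and the oxygen O7, which has a negative formal charge. On C4 sits H4, one of the three hydrogens of that methyl group. Which bonds change? The hydrogen H4 passes from C4 to O7: H4-C4 breaks and H4-O7 forms. C6-N8 breaks in the same step, and C4-C6 rises to a double bond. What is new in the products? `[CH2:4]=[C:6](C)C=O` has that double bond, with C4 now a methylene end, and `C[N:8](C)[OH:7]` has O7 bearing the former H4 beside an uncharged nitrogen N8. On geometries from B3LYP-D3(BJ)/def2-SVP throughout: electronic energies in the gas phase, with barriers from the reactant at its lowest located minimum. 8.6 kcal/mol at B3LYP/def2-SVP, 9.6 kcal/mol at B3LYP-D3(BJ)/def2-SVP: this step's barrier moves by +1.0 kcal/mol between the two. In its class the 81 steps computed alike have a median move of +0.7 kcal/mol; eight of ten are found in the span from -0.2 kcal/mol to +1.6 kcal/mol: this step lies inside that span. The allowance is larger than the size of the class's median move, +0.7 kcal/mol, and carries more weight; for a next step of this class computed alike, add the class's median to its barrier at B3LYP/def2-SVP and allow 0.9 kcal/mol either way for the barrier at B3LYP-D3(BJ)/def2-SVP: the sum lay that near in eight of ten or more of the steps counted. For this step the sum of 8.6 kcal/mol and the median is 9.3 kcal/mol; the barrier at B3LYP-D3(BJ)/def2-SVP is 9.6 kcal/mol, 0.3 kcal/mol away, within the allowance; without the median the distance is 1.0 kcal/mol. The 81 steps counted include this step. With the geometries unchanged, a better level, ωB97M-V/def2-TZVP, gives this step a barrier of 24.0 kcal/mol.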